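How high is the barrier of this step, and which number should I call the barrier?

Let's begin with the drawing, since it already tells us a lot: `CCOC(=O)[C:1]1=[CH:2][CH:5]=[CH:8][C@@:6]1(C)[CH:3]=O>>CCOC(=O)[C@:1]1([CH:3]=O)[CH:2]=[CH:5][CH:8]=[C:6]1C`. On the left, C6 is the saturated ring carbon. It carries a methyl group and the formyl group, whose carbon is C3. Its ring neighbour C1 carries the ethyl ester and is doubly bonded to C2. Now compare the right side. C3-C6 breaks and C3-C1 forms, so the formyl group ends up on C1 beside the ester, and the methyl group sits on a doubly bonded carbon. Around the ring, C2-C5 and C6-C8 rise to double bonds, while C1-C2 and C5-C8 drop to single bonds.

The step drawn here, read from left to right, is a [1,5]-sigmatropic shift of an acyl group around a cyclopentadiene ring.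

What would you predict from the structures alone? The forecaster reasoned that the carbonyl carbon could accept electron density from the diene end in a bridging transition state. The forecaster expected a barrier beneath that of a hydrogen or alkyl shift. For the energy of the step, the forecaster judged that the ester would lose its conjugation with the ring. It reasoned that the ester and the formyl group would repel each other on C1. It expected these costs to outweigh the gain from a methyl group on the diene, so the step should run uphill.

Now to your second question, which needs one convention: unless something else is named, an energy here is an electronic energy at ωB97M-V/def2-TZVP on geometries from B3LYP-D3(BJ)/def2-SVP in the gas phase, and a barrier is counted from the reactant at its lowest located minimum. Every number below belongs to one saddle point, and each one answers its own question.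

Begin with the bare electronic energy, where the climb stands at a barrier in electronic energy above the reactant at its lowest located minimum at ωB97M-V/def2-TZVP//B3LYP-D3(BJ)/def2-SVP in the gas phase that comes to 25.0 kcal/mol. The blind forecast of 25.0 kcal/mol for the barrier in electronic energy above the reactant at its lowest located minimum at ωB97M-V/def2-TZVP//B3LYP-D3(BJ)/def2-SVP in the gas phase came out exactly right, which counts as a hit.

Include zero-point energy and you reach a barrier in electronic energy with zero-point energy above the reactant at its lowest located minimum at ωB97M-V/def2-TZVP//B3LYP-D3(BJ)/def2-SVP in the gas phase that comes to 23.7 kcal/mol.

Enthalpy is the next kind. The enthalpy of activation is the heat content of the transition state minus that of the reactant, with zero-point and thermal energy included. On that footing the calculation has a barrier in enthalpy above the reactant at its lowest located minimum at ωB97M-V/def2-TZVP//B3LYP-D3(BJ)/def2-SVP in the gas phase that comes to 23.4 kcal/mol.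

Free energy comes next, and here the saddle point stands at a barrier in free energy (harmonic, 1 atm) above the reactant at its lowest located minimum at ωB97M-V/def2-TZVP//B3LYP-D3(BJ)/def2-SVP in the gas phase that comes to 24.3 kcal/mol. A different treatment of the low modes yields a barrier in free energy (low modes after Grimme, 1 atm) above the reactant at its lowest located minimum at ωB97M-V/def2-TZVP//B3LYP-D3(BJ)/def2-SVP in the gas phase that comes to 24.0 kcal/mol. Changing the standard state gives a barrier in free energy (harmonic, 1 M) above the reactant at its lowest located minimum at ωB97M-V/def2-TZVP//B3LYP-D3(BJ)/def2-SVP in the gas phase that comes to 24.3 kcal/mol. The same change in the low-mode treatment gives a barrier in free energy (low modes after Grimme, 1 M) above the reactant at its lowest located minimum at ωB97M-V/def2-TZVP//B3LYP-D3(BJ)/def2-SVP in the gas phase that comes to 24.0 kcal/mol.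

You should also ask where the count starts. The minimum at the reactant end of the path is a starting point of its own, and from there we have a barrier in electronic energy above the minimum at the reactant end of the path at ωB97M-V/def2-TZVP//B3LYP-D3(BJ)/def2-SVP in the gas phase that comes to 25.0 kcal/mol.

Where does the step lead? The path ends with a reaction energy of 4.8 kcal/mol in electronic energy between the minima at the two ends of the path at ωB97M-V/def2-TZVP//B3LYP-D3(BJ)/def2-SVP in the gas phase. The geometry method has a reaction energy of 5.5 kcal/mol in electronic energy between the minima at the two ends of the path at B3LYP-D3(BJ)/def2-SVP in the gas phase. The final figure is a reaction energy of 1.5 kcal/mol in electronic energy between the separate, relaxed molecules of the two sides at ωB97M-V/def2-TZVP//B3LYP-D3(BJ)/def2-SVP in the gas phase. The blind forecast of 3.0 kcal/mol for the reaction energy in electronic energy between the separate, relaxed molecules of the two sides at ωB97M-V/def2-TZVP//B3LYP-D3(BJ)/def2-SVP in the gas phase came out 1.5 kcal/mol too high, which counts as a hit.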